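How high is the barrier of the step `C[CH:1]=[N+:2]=[N-:4].CCOC(=O)[CH:9]=[C:5](C)C>>CCOC(=O)[C@H:9]1[N:4]=[N:2][C@@H:1](C)[C:5]1(C)C`, and what does its transition state look like?

The forecaster thought that C1 would be the nucleophilic end of the dipole. As drawn, from left to right, this step is a 1,3-dipolar cycloaddition of a diazo compound to an alkene. Partner A is `C[CH:1]=[N+:2]=[N-:4]`, which bears C1, N2 and N4, and partner B is `CCOC(=O)[CH:9]=[C:5](C)C`, which bears C5 and C9. In partner A, C1 carries a methyl group and is double-bonded to N2, and N2 is double-bonded to N4. In partner B, C5 carries two methyl groups and is double-bonded to C9, and C9 carries the ester group. The new bonds are C1-C5 and N4-C9, so a five-membered ring closes in the product. C1-N2 drops to a single bond, C5-C9 drops to a single bond, and the ring has a double bond between N2 and N4.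

The forecaster reasoned that the ester group would polarize the alkene. It expected the electrophilic site to be C5, the carbon remote from the ester group. The forecaster concluded that C1 reaching toward C5 should be the main interaction and that the nitrogen end should trail. It expected C1-C5 to be the shorter contact at the saddle point and N4-C9 clearly the longer one. The forecaster argued that the two methyl groups on C5 would work against a low barrier. It reasoned that the attack would land on a fully substituted carbon and that the same methyl groups would donate into the alkene and blunt its electrophilicity. The methyl group on C1 was thought to add a further cost. The forecaster assumed that the step would release energy overall and that the forming bonds would stay long against the final single bonds at the saddle point, and it concluded that the transition state should be early.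

Now the calculation: unless something else is named, barriers are counted from the separated molecules and given in electronic energy, in the gas phase, at ωB97X-D/def2-TZVP//B3LYP-D3(BJ)/def2-SVP. A first value is a 9.4 kcal/mol barrier at B3LYP-D3(BJ)/def2-SVP in the gas phase, in electronic energy, above the separated molecules. Next comes a 15.2 kcal/mol barrier at ωB97X-D/def2-TZVP//B3LYP-D3(BJ)/def2-SVP in the gas phase, in electronic energy, above the separated molecules; the blind forecast of 19.0 kcal/mol for the barrier in electronic energy above the separated molecules at ωB97X-D/def2-TZVP//B3LYP-D3(BJ)/def2-SVP in the gas phase turned out 3.8 kcal/mol too high. Across the whole step the calculation has a -31.9 kcal/mol reaction energy at ωB97X-D/def2-TZVP//B3LYP-D3(BJ)/def2-SVP in the gas phase, in electronic energy, between the separate, relaxed molecules of the two sides.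

The path has a single stage, and its saddle point has a single imaginary frequency of 418i cm-1. The optimised structure there has C1-C5 measuring 2.18 Å at the transition state; the forecast of 2.28 Å for C1-C5 turned out 0.10 Å too long, which counts as a hit. The other forming bond shows N4-C9 measuring 2.40 Å. The forecast of 2.60 Å for N4-C9 turned out 0.20 Å too long. For comparison, the ring in the product has C1-C5 measuring 1.56 Å at the product end of the path and N4-C9 measuring 1.49 Å.

On the energy of reaching the saddle-point geometry, the electronic distortion energy of partner A at B3LYP-D3(BJ)/def2-SVP in the gas phase, 17.0 kcal/mol, is larger than that of partner B, 13.4 kcal/mol. The same geometry carries an electronic interaction energy of -20.9 kcal/mol between the two distorted partners at the transition state at B3LYP-D3(BJ)/def2-SVP in the gas phase. On the orbital side, the gap from the HOMO of partner A to the LUMO of partner B at B3LYP-D3(BJ)/def2-SVP, 4.6 eV, is smaller than the gap from the HOMO of partner B to the LUMO of partner A at B3LYP-D3(BJ)/def2-SVP, 5.9 eV.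

By bond order is meant the Wiberg bond order in the IAO basis, by charge the IAO charge, at B3LYP-D3(BJ)/def2-SVP. Between the partners, partner A has given up 0.17 e of charge at the transition state, and partner B has taken up 0.17 e of charge at the transition state. How far have the forming bonds come? The saddle point has a bond order of 0.39 for C1-C5 at the transition state and a bond order of 0.23 for N4-C9. Among the bonds that the partners bring along, the structure shows a bond order of 1.24 for C1-N2, a bond order of 1.44 for C5-C9 and a bond order of 2.32 for N2-N4. In terms of progress, C1-C5 has made 40% of its change in bond order, and N4-C9 has made 24% of its change in bond order. On average the two forming bonds stand at 32% of their change in bond order. The forming pair also comes with a synchronicity of 0.75 at the transition state. The blind forecast that the transition state would be early holds: the saddle point is early.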